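`Fc1ccc([C:8]2=[C:4](F)[C:2](=[O:1])[C:9](=[O:7])[O:5]2)cc1>>[O+:7]#[C-:9].Fc1ccc([C:8](=[O:5])[C:4](F)=[C:2]=[O:1])cc1`

`COc1ccc([C:8]2=[C:4](F)[C:2](=[O:1])[C:9](=[O:7])[O:5]2)cc1>>COc1ccc([C:8]([C:4](F)=[C:2]=[O:1])=[O:5])cc1.[C-:9]#[O+:7]`

The two reactions shown share their class: either one, taken from left to right as drawn, is a loss of carbon monoxide from a furan-2,3-dione to an alpha-oxoketene.

The 4-fluorophenyl member and the 4-methoxyphenyl member share one frame. Each left-hand side is one molecule, built on a five-membered ring of one oxygen and four carbons. The ring runs O5, C9, C2, C4, C8 and back to O5; C9 carries O7 and C2 carries O1 as carbonyl oxygens, C4 carries a fluorine, and C8 carries the aryl group. Each right-hand side is two molecules: carbon monoxide, made of C9 and O7, and an open chain. In that chain the aryl group stands on C8, C8 is a carbonyl carbon with O5, and C4, with its fluorine, links C8 to the ketene carbon C2, which holds O1.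

Gone on the right: O5-C9 and C9-C2, the two bonds that break. No bond appears between atoms that are unbonded on the left. Of the bonds that remain, O5-C8 rises to a double bond, C2-C4 rises to a double bond, C4-C8 drops to a single bond, and C9-O7 rises to a triple bond.

The one thing changed is the group on C8: the 4-fluorophenyl member has a 4-fluorophenyl ring there, the 4-methoxyphenyl member a 4-methoxyphenyl ring. On both sides of each reaction that ring is bonded directly to C8, an atom whose bonds change. The fluorine or methoxy group of the ring sits further off, at its para position.

The four numbers rest on the structures optimised at B3LYP-D3(BJ)/def2-SVP; a reaction energy is, for both members, the difference between the separate, relaxed molecules of the two sides, left-hand side subtracted from right-hand side; two reaction energies within 1.0 kcal/mol of each other are too close to call; otherwise the more negative one is named as the lower; neither the kind of energy nor the medium changes: each number is an electronic reaction energy in the gas phase.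

Taken at B3LYP-D3(BJ)/def2-SVP, the reaction energy is 31.2 kcal/mol in the 4-fluorophenyl member's case and 32.2 kcal/mol in the 4-methoxyphenyl member's; with a difference of 1.0 kcal/mol no lower member is named.

The 4-fluorophenyl member has a reaction energy of 25.1 kcal/mol at B3LYP-D3(BJ)/def2-TZVP, the 4-methoxyphenyl member one of 26.2 kcal/mol; the 4-fluorophenyl member's reaction energy is the lower of the two, by 1.1 kcal/mol.

The difference, the 4-methoxyphenyl member's reaction energy less the 4-fluorophenyl member's, is what a formal exchange would cost or give: the 4-methoxyphenyl member's reaction forwards together with the 4-fluorophenyl member's backwards.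

On going from B3LYP-D3(BJ)/def2-SVP to B3LYP-D3(BJ)/def2-TZVP the reaction energy of the 4-fluorophenyl member shifts by -6.1 kcal/mol, the one of the 4-methoxyphenyl member by -6.0 kcal/mol; that takes the difference from +1.0 kcal/mol to +1.1 kcal/mol: a change of 0.1 kcal/mol.

The count for this class covers 391 pairs built from 284 reactions: signs aside, the median is 6.5 kcal/mol for a reaction energy's shift and 0.3 kcal/mol for a difference's change, and 0.7 kcal/mol bounds the change in eight pairs out of ten; 231 pairs can be ranked at B3LYP-D3(BJ)/def2-SVP, and at B3LYP-D3(BJ)/def2-TZVP the ranking is unchanged in 220, reversed in none and lost, as too close, in 11; this pair is one of the pairs counted for the class.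

If a pair is a new one of this class, the difference at B3LYP-D3(BJ)/def2-SVP is kept as the estimate at B3LYP-D3(BJ)/def2-TZVP, with 0.7 kcal/mol either way covering eight cases out of ten; the ranking is kept in 220 of 231 ranked pairs; single reaction energies are shifted at least twice as much, 6.5 kcal/mol against 0.3 kcal/mol in the median; what is measured is the change of level, not the error of either level.

For this pair the rule is off by 0.1 kcal/mol, a miss within the 0.7 kcal/mol that covers eight pairs in ten; no ranking can be given at B3LYP-D3(BJ)/def2-SVP; at B3LYP-D3(BJ)/def2-TZVP the 4-fluorophenyl member is the lower.

How often such an estimate holds was counted on some computed cases of the class; for further cases it may hold less often.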